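`CO[CH:3]=[C:4]=O.BrC=[C:8]=[O:1]`

Two bonds have to be made, each joining one molecule to the other: C3-C8 forms, and C4-O1 forms. In the same step C3-C4 drops to a single bond and C8-O1 drops to a single bond, and as drawn no bond breaks outright. One molecule is methoxyketene, `CO[CH:3]=[C:4]=O`. Its C3 carries a methoxy group and one hydrogen and is doubly bonded to C4, the central carbon of the cumulated unit, which in turn bears a terminal oxygen through a double bond. The other molecule is bromoketene, `BrC=[C:8]=[O:1]`. Its reacting atoms are C8, the central carbon, and O1, the terminal oxygen doubly bonded to it. The bromine stands on the unlabelled terminal carbon next to C8, and that carbon also bears one hydrogen. So the methoxy group sits directly on a reacting atom, and the bromine sits one carbon away from one. The product is `CO[C@H:3]1[C:4](=O)[O:1]/[C:8]1=C/Br`. Its ring has four members: three carbons and one oxygen. Going round the ring, the atoms run C3, C4, O1, C8 and back to C3. C3 is now a saturated ring carbon that keeps the methoxy group and its hydrogen, and it is drawn with a defined configuration. C4 is the carbonyl carbon of a cyclic ester and retains its own oxygen outside the ring, and O1 is the ring oxygen between C4 and C8. C8 carries a double bond to the carbon outside the ring, which still bears the bromine and the hydrogen, and this double bond is drawn with a defined geometry. The bromine thus ends up on an exocyclic alkene carbon, and the methoxy group ends up on a ring carbon. For this reaction's class there is a card, counted over 47 reactions that we computed ourselves; as drawn, each is a [2+2] cycloaddition of two ketenes to a 4-alkylidene beta-lactone (the diketene type), and each has a path that joins its two ends; all of them pair two ketenes with at most one group each, and have a halogen as their varied group. The level is ωB97M-V/def2-TZVP//B3LYP-D3(BJ)/def2-SVP in the gas phase, the energies are electronic, and a barrier counts from the separated molecules. Eight of ten barriers of the card lie between 9.3 kcal/mol and 18.6 kcal/mol; the median is 13.7 kcal/mol. Tried on its own members, each left out in turn, the median of the others misses the calculated barrier by 2.9 kcal/mol on the mean; 40% of these estimates lie within two kcal/mol. This reaction's own estimate, made without it, is 13.8 kcal/mol. Computed for this reaction itself, the barrier is 12.7 kcal/mol. Against the card's middle eight tenths this barrier lies inside the span. The estimate missed by 1.1 kcal/mol, too high; that is smaller than the card's mean error of 2.9 kcal/mol. At the saddle point, for C3-C8 eight of ten of the card's reactions have 1.64 Å to 1.92 Å, the card estimates 1.78 Å, and the calculation gives 2.09 Å; for C4-O1 eight of ten of the card's reactions have 2.35 Å to 2.60 Å, the card estimates 2.45 Å, and the calculation gives 2.26 Å. The saddle point is early, judged by how far the bond changes have come.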